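I begin with the first thing the forecaster thought on seeing the two molecules: a small ring with hardly any carbon in it would have to close. The forecaster reasoned that a closure of this kind should have no easy thermal route. It reasoned that the ring itself would be costly to build, so the barrier should be high. The forecaster also thought that the step would not release much energy. On the look of the saddle point the forecaster wavered in its prose, yet its committed guess was that the transition state would be central.

I go on with the forecaster's thoughts on the bonds. The forecaster pictured the middle carbon of the cumulene as drained by its two heteroatom neighbours. It reasoned that the nitrogen opposite, with its lone pair and its methyl group, should give electrons to that carbon readily. The forecaster therefore expected the nitrogen-carbon contact to be the tighter of the two at the saddle point. It thought that the nitrogen-oxygen contact would be the longer one, since that nitrogen would already be drained by the other interaction.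

Now I do my own reading of the drawings. I need names for the molecules. Partner A is `N=[C:5]=[O:7]`, which bears C5 and O7, and partner B is `C/[N:1]=[N:3]/C`, which bears N1 and N3. The whole change is `C/[N:1]=[N:3]/C.N=[C:5]=[O:7]>>[H]/N=[c:5]1/[o:7][n:3](C)[n:1]1C`. I read off what must happen. N1-C5 forms. N3-O7 forms. These are the two new bonds. In the product `[H]/N=[c:5]1/[o:7][n:3](C)[n:1]1C` the atoms N1, N3, O7 and C5 make one ring as drawn. Each ring nitrogen keeps its methyl group. The imine nitrogen stays outside the ring, still doubly bonded to C5. I commit to that much and move on.

Which direction of electron flow do the orbitals offer? I look at both pairings, and the gap from the HOMO of partner A to the LUMO of partner B at B3LYP-D3(BJ)/def2-SVP, 7.4 eV, is larger than the gap from the HOMO of partner B to the LUMO of partner A at B3LYP-D3(BJ)/def2-SVP, 6.2 eV.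

Next question: what does the saddle point look like? The reacting atoms form a ring of four atoms there. I take the carbon end. The optimised structure has N1-C5 at 1.48 Å at the transition state. On this distance, the forecast of 1.80 Å for N1-C5 is 0.32 Å longer than the calculated value. For scale I note N1-C5 at 1.41 Å at the product end of the path.

Then the oxygen end. Here the geometry shows N3-O7 at 2.03 Å at the transition state. The forecast of 2.00 Å for N3-O7 is 0.03 Å shorter than the calculated value and counts as a hit. The finished ring has N3-O7 at 1.47 Å at the product end of the path.

Lengths are one measure. I want bond orders as well, and I fix their meaning before I use them: the bond orders are of Wiberg's kind, in the IAO basis and the charges are IAO charges, at B3LYP-D3(BJ)/def2-SVP. With that settled, the bond order of N1-C5 at the transition state, 0.88, is larger than that of N3-O7, 0.40. The two bonds that were double in the drawings come next. I find C5-O7 with a bond order of 1.28 at the transition state and N3-N1 with a bond order of 1.28.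

How far along is each new bond? At the carbon end, N1-C5 has made 85% of its change in bond order. At the oxygen end, N3-O7 has made 43% of its change in bond order. For the pair, on average the two forming bonds stand at 64% of their change in bond order. As for the course of the path, along the path the bonds change in one stage. Now the place of the saddle point on that path. The blind forecast that the transition state would be central does not hold: this is a late transition state.

Where has the charge gone? In the calculation partner A has taken up 0.26 e of charge at the transition state.

Only the energies are left. I state the convention once: energies are given in electronic energy at ωB97M-V/def2-TZVP//B3LYP-D3(BJ)/def2-SVP in the gas phase, unless something else is named, and a barrier is counted from the complex of the two partners. I take the two ends of the path, and the calculation finds a reaction energy of 42.8 kcal/mol in electronic energy between the minima at the two ends of the path at ωB97M-V/def2-TZVP//B3LYP-D3(BJ)/def2-SVP in the gas phase. Then the climb itself. It comes out as a barrier in electronic energy above the complex of the two partners at ωB97M-V/def2-TZVP//B3LYP-D3(BJ)/def2-SVP in the gas phase that comes to 74.1 kcal/mol. Against that number, the blind forecast of 42.0 kcal/mol for the barrier in electronic energy above the complex of the two partners at ωB97M-V/def2-TZVP//B3LYP-D3(BJ)/def2-SVP in the gas phase lies 32.1 kcal/mol under the calculated value.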